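Which bonds are made and broken in `C[N+:5](C)([O-:6])[CH2:7][CH2:4]C#N>>C[N:5](C)[OH:6].N#C[CH:4]=[CH2:7]`? H4-O6 forms, and H4-C4 and C7-N5 break.

As drawn, from left to right, this step is a Cope elimination.

What does the reactant carry at these atoms? It is a single molecule, an amine oxide. N5 bears a formal positive charge and holds two methyl groups, O6 with a formal negative charge, and the methylene carbon C7. C7 is joined to C4, which carries H4, a second hydrogen and the cyano group.

What comes out? Two molecules. One is a neutral hydroxylamine, with the former H4 on O6 and N5 carrying no formal charge. The other is acrylonitrile, where C4-C7 rises to a double bond.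

Both barriers are electronic energies in the gas phase, counted from the reactant at its lowest located minimum, on geometries from B3LYP-D3(BJ)/def2-SVP. This step's barrier reads 11.8 kcal/mol at B3LYP-D3(BJ)/def2-SVP and 14.9 kcal/mol at B3LYP-D3(BJ)/def2-TZVP, a move by +3.1 kcal/mol. For that change the class's median is +2.9 kcal/mol over 58 steps computed alike; eight of ten lie between +1.7 kcal/mol and +3.7 kcal/mol; this step lies inside that span. For a next step of this class computed alike: add the class's median to the barrier at B3LYP-D3(BJ)/def2-SVP and allow for 1.2 kcal/mol: in eight of ten or more of these steps the sum lay that near the barrier at B3LYP-D3(BJ)/def2-TZVP. If nothing is added, this step's barrier at B3LYP-D3(BJ)/def2-SVP is 3.1 kcal/mol off the one at B3LYP-D3(BJ)/def2-TZVP; the sum with the median, 14.7 kcal/mol, is 0.2 kcal/mol off, within the allowance. This step is itself among the 58 steps counted.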